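Let us put the step on the board: `CC(C)[C:8]#[N+:2][N-:4][C:9](C)=[O:3]>>CC(C)[c:8]1[o:3][c:9](C)[n:4][n:2]1`. Start on the left, at the carbon end. C8 carries an isopropyl group and is drawn with a triple bond to N2, which bears the formal plus charge. N2 is joined to N4, which bears the formal minus charge. N4 is joined to C9, and C9 carries a methyl group and a double bond to O3. Now follow the chain from C8 through N2, N4 and C9 to O3: a bond between its two ends closes a ring. The ring on the right has five atoms.

As drawn, from left to right, this step is a ring closure of an N-acyl nitrile imine to a 1,3,4-oxadiazole.

Let us write down what the drawing demands. One bond forms, C8-O3. C9-O3 drops to a single bond, and N4-C9 gains double-bond character. C8-N2 goes from the triple bond on the left to a bond of the ring on the right.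

That leaves us with several open questions, and we can take them one at a time. How far apart do C8 and O3 stand at the transition state? The path has C8-O3 at 2.35 Å at the transition state and C8-O3 at 1.36 Å at the product end of the path.

Charges are IAO charges and bond orders are Wiberg bond orders in the IAO basis, at B3LYP-D3(BJ)/def2-SVP. How far has each of these bonds changed at that point? The new bond shows C8-O3 with a bond order of 0.20 at the transition state, and C8-O3 stands at 14% of its change in bond order. Around it, the ring-to-be has N4-C9 with a bond order of 1.24, C8-N2 with a bond order of 2.29 and C9-O3 with a bond order of 1.62. Where does that place the saddle point between the two ends of the step? The transition state is early, and along the path the bonds change in one stage.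

What happens to the charge on the two atoms that are coming together? For the carbon end we find a charge of 0.08 e on C8 at the reactant end of the path and a charge of 0.18 e on C8 at the transition state. For the oxygen end we find a charge of -0.49 e on O3 at the reactant end of the path and a charge of -0.48 e on O3 at the transition state.

How high is the climb to this saddle point? Barriers are counted from the reactant at its lowest located minimum; unless something else is named they are given in free energy (harmonic, 1 M), in the gas phase, at ωB97M-V/def2-TZVP//B3LYP-D3(BJ)/def2-SVP. The calculation gives a barrier in free energy (harmonic, 1 M) above the reactant at its lowest located minimum at ωB97M-V/def2-TZVP//B3LYP-D3(BJ)/def2-SVP in the gas phase that comes to 5.6 kcal/mol.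

And where does the step end, once the ring stands? It ends with a -35.9 kcal/mol reaction energy in free energy (harmonic, 1 M) between the separate, relaxed molecules of the two sides at ωB97M-V/def2-TZVP//B3LYP-D3(BJ)/def2-SVP in the gas phase.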